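A: The drawing comes first: `C[C@@:9]1([CH:4]=O)[CH:1]=[CH:8][CH:7]=[C:2]1c1ncco1>>C[C:9]1=[C:2](c2ncco2)[CH:7]=[CH:8][C@H:1]1[CH:4]=O`. The forecaster's first thought was that the formyl group should be an unusually willing migrant.

B: What is the step, as drawn?

A: As drawn, from left to right, this step is a [1,5]-sigmatropic shift of an acyl group around a cyclopentadiene ring.

B: Walk me through the atoms.

A: The aldehyde carbon C4 is bonded to C9, a ring carbon that also bears the methyl group. The five-membered ring runs C9, C1, C8, C7, C2, and the oxazole ring is attached to C2. C4-C9 breaks and C4-C1 forms. C9-C2 and C8-C7 each rise to a double bond. C1-C8 and C7-C2 each drop to a single bond.

B: How did the forecaster picture the migrant?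

A: The forecaster reasoned that the carbonyl pi system could accept electron density from the diene in the bridging geometry. That should stabilise the transition state in a way an alkyl group would not, and the barrier should lie well below what a methyl shift would need.

B: And the position of the saddle point along the path?

A: The new C9-C2 double bond would carry both the methyl group and the oxazole ring. The forecaster argued that this ring would come into conjugation with the diene, but that is mistaken: it is already conjugated with the diene in the reactant. The forecaster expected the step to be exothermic, and that should pull the transition state toward the reactant side. The forecaster concluded that the transition state would be early.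

B: What would that mean for the two bonds at C4?

A: C4 would bridge both termini. C4-C9 should be stretched, but it should stay a little shorter than C4-C1.

B: Then let us go to the calculation. How high is the climb?

A: Unless something else is named, an energy here is an electronic energy at ωB97M-V/def2-TZVP on geometries from B3LYP-D3(BJ)/def2-SVP in the gas phase and a barrier is counted from the minimum at the reactant end of the path. For this shift the calculation gives a barrier of 15.0 kcal/mol at ωB97M-V/def2-TZVP//B3LYP-D3(BJ)/def2-SVP in the gas phase, in electronic energy, above the minimum at the reactant end of the path. The blind forecast of 22.0 kcal/mol for the barrier in electronic energy above the minimum at the reactant end of the path at ωB97M-V/def2-TZVP//B3LYP-D3(BJ)/def2-SVP in the gas phase was 7.0 kcal/mol too high.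

B: Does anything lie between the two ends?

A: The path runs in one stage.

B: Take the bond that breaks.

A: The path opens with C4-C9 at 1.55 Å at the reactant end of the path and reaches C4-C9 at 1.88 Å at the transition state. The forecast of 2.08 Å for C4-C9 was 0.20 Å too long.

B: And the bond that forms?

A: The optimised saddle point has C4-C1 at 1.87 Å, set against C4-C1 at 1.53 Å at the product end of the path. Now the verdict on that distance: the blind forecast of 2.25 Å for C4-C1 at the transition state was 0.38 Å too long.

B: How do the ring bonds stand at that point?

A: The charges are IAO charges and the bond orders are of Wiberg's kind, in the IAO basis, at B3LYP-D3(BJ)/def2-SVP. Around the ring, the computed structure shows C9-C2 with a bond order of 1.23 at the transition state, C8-C7 with a bond order of 1.47 and C1-C8 with a bond order of 1.30. Beside them stands C7-C2 with a bond order of 1.35.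

B: And the two bonds at the migrating carbon?

A: The same structure has C4-C1 with a bond order of 0.45 and C4-C9 with a bond order of 0.43.

B: How far along is that?

A: C4-C1 has made 47% of its change in bond order, and C4-C9 has made 54% of its change in bond order. The two forming and breaking bonds have made 50% of their change in bond order on average, with a synchronicity of 0.93 at the transition state.

B: So where on the path does the saddle point lie?

A: The blind forecast that the transition state would be early does not hold: the saddle point is central.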